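On seeing `O=[C:8]1[CH2:6][CH2:7][O:5]N1`, the forecaster thought of a ring that should fall apart in a single event. The drawn structures say what has to happen. In the five-membered ring, C8 is the carbonyl carbon, joined to the methylene carbon C6 and to the nitrogen. O5 is the ring oxygen, joined to the nitrogen and to the other methylene carbon C7. C6-C8 breaks, C7-O5 breaks, and C8-O5 forms. What remains is `O=C1NO1`, a three-membered ring of carbon, nitrogen and oxygen, beside `C=C`.

How costly should this be? The forecaster reasoned that two strong single bonds would have to be given up. It reasoned that the return would be only a carbon-carbon double bond and a weak new carbon-oxygen bond in a small ring. The product side was therefore expected to lie high in energy. The forecaster concluded that the barrier should stand above those of ordinary pericyclic steps.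

Where on the path should the saddle point lie? The forecaster argued that a product so high in energy should pull the transition state toward itself. It expected a late transition state, with the breaking carbon-carbon bond stretched and the new carbon-oxygen bond already short.

Now the geometry of the saddle point. The reacting atoms C8, O5, C7 and C6 form a ring of four atoms there, and the optimised structure has a single imaginary frequency of 670i cm-1. The new bond comes out with a C8-O5 distance of 1.55 Å at the transition state, on its way to a C8-O5 distance of 1.31 Å at the product end of the path. On this length, the blind forecast of 1.90 Å for C8-O5 at the transition state was 0.35 Å too long.

What of the carbon-carbon bond that is given up? It starts from a C6-C8 distance of 1.53 Å at the reactant end of the path, and the saddle point shows a C6-C8 distance of 1.87 Å at the transition state. The forecast of 2.20 Å for C6-C8 was 0.33 Å too long.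

The other breaking bond goes from a C7-O5 distance of 1.43 Å at the reactant end of the path to a C7-O5 distance of 2.17 Å at the transition state.

How far have the bonds come? A word on terms: by bond order is meant the Wiberg bond order in the IAO basis, by charge the IAO charge, at B3LYP-D3(BJ)/def2-SVP. For the new bond, C8-O5 has made 58% of its change in bond order at the transition state. For the two breaking bonds, C6-C8 has made 49% of its change in bond order, and C7-O5 has made 77% of its change in bond order. The ethylene unit in the making carries a bond order of 1.41 for C7-C6. In the calculation on average the three forming and breaking bonds stand at 61% of their change in bond order. As to the place of the saddle point on the path, the blind forecast that the transition state would be late holds: the saddle point is late.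

What does the sequence look like? Along the path the bonds change in one stage, and along the path C6-C8 lags behind C7-O5.

There remains the question of height. The convention for the energies is this: barriers are counted from the minimum at the reactant end of the path; unless something else is named they are given in electronic energy, in the gas phase, at ωB97M-V/def2-TZVP//B3LYP-D3(BJ)/def2-SVP. The two ends of the path are separated by a 46.1 kcal/mol reaction energy in electronic energy between the minima at the two ends of the path at ωB97M-V/def2-TZVP//B3LYP-D3(BJ)/def2-SVP in the gas phase. The climb to the saddle point is an 87.7 kcal/mol barrier in electronic energy above the minimum at the reactant end of the path at ωB97M-V/def2-TZVP//B3LYP-D3(BJ)/def2-SVP in the gas phase. Set against that number, the blind forecast of 70.0 kcal/mol for the barrier in electronic energy above the minimum at the reactant end of the path at ωB97M-V/def2-TZVP//B3LYP-D3(BJ)/def2-SVP in the gas phase was 17.7 kcal/mol too low.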